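At the reactant end of the path there is one anion, every bond still as drawn on the left of this reaction: `COc1cccc([C:2]2([C:1](=[O:3])[N-:6][Cl:5])CC2)c1>>COc1cccc([C:2]2([N:6]=[C:1]=[O:3])CC2)c1.[Cl-:5]`. Two rings are drawn: a three-membered carbon ring, and a benzene ring that carries a methoxy group. C2 is part of the carbon ring, and it also carries the benzene ring and the carbonyl carbon C1. C1 holds the carbonyl oxygen O3 and is joined to N6, the atom with the formal negative charge, and N6 in turn holds Cl5. Reading across the arrow, C2-N6 forms, C2-C1 breaks and N6-Cl5 breaks, with chlorine leaving as the chloride ion. C1-N6 rises to a double bond. On the right, C1 is still joined to N6 and O3, and C2 now holds N6. The benzene ring, the methoxy group and the carbon ring appear unchanged on the right.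

The step drawn here, read from left to right, is a Hofmann rearrangement of an N-haloamide anion to an isocyanate and a halide ion.

A chemist who wants to use this step asks two things of the path: where its top lies, and in what order the bonds move. Here the level is B3LYP-D3(BJ)/ma-def2-SVP (with p functions on hydrogen) in a conductor-like polarizable continuum model of water, energies are told in electronic energy and a barrier is measured from the minimum at the reactant end of the path, save where something else is named; the geometries were optimised in that medium too. By bond order is meant the Wiberg bond order in the IAO basis, by charge the IAO charge. The path has a single stage.

Watch N6 on the climb: it carries Cl5 on the left of the arrow and C2 on the right. At 25% of the stretch of the path in which the bonds change, the electronic energy at B3LYP-D3(BJ)/ma-def2-SVP (with p functions on hydrogen) in a conductor-like polarizable continuum model of water is 11.7 kcal/mol above the minimum at the reactant end of the path, with C2-N6 at 2.14 Å (bond order 0.17), C2-C1 at 1.62 Å (0.71), N6-Cl5 at 2.31 Å (0.49).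

Where does the transition state lie? The transition state comes at 32% of the stretch of the path in which the bonds change. And is that an early or a late one? Early or late is judged here by the bond orders: on average the three forming and breaking bonds have come 41% of their way at the transition state (early under 40%, late over 60%), which makes it central; the place on the way, in per cent of the stretch, is a second measure. How high is the climb? The climb comes out as a barrier of 12.7 kcal/mol at B3LYP-D3(BJ)/ma-def2-SVP (with p functions on hydrogen) in a conductor-like polarizable continuum model of water, in electronic energy, above the minimum at the reactant end of the path. Beside it stands a barrier of 20.3 kcal/mol at ωB97M-V/def2-TZVP//B3LYP-D3(BJ)/ma-def2-SVP (with p functions on hydrogen) in a conductor-like polarizable continuum model of water, in electronic energy, above the minimum at the reactant end of the path.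

Do the three bonds C2-N6, C2-C1 and N6-Cl5 change together or one after the other? Along the path C2-N6 lags behind N6-Cl5, and along the path C2-C1 lags behind N6-Cl5. How do they stand at the transition state? N6-Cl5 is further along than C2-N6 at the transition state, and at the transition state, C2-C1 is less advanced than N6-Cl5.

Past the top, go back to C2 and its bonds to C1 and N6. At 98% of the stretch of the path in which the bonds change, the electronic energy at B3LYP-D3(BJ)/ma-def2-SVP (with p functions on hydrogen) in a conductor-like polarizable continuum model of water is 30.3 kcal/mol below the minimum at the reactant end of the path, with C2-N6 at 1.49 Å (bond order 0.87), C2-C1 at 2.16 Å (0.05), N6-Cl5 at 3.11 Å (0.01). From the point at 98% of that stretch the energy has 14.8 kcal/mol yet to fall to the minimum at the product end of the path. The step has a reaction energy of -45.1 kcal/mol at B3LYP-D3(BJ)/ma-def2-SVP (with p functions on hydrogen) in a conductor-like polarizable continuum model of water, in electronic energy, between the minima at the two ends of the path. B3LYP-D3(BJ)/ma-def2-SVP puts this step's reaction energy too low: on the same geometries ωB97M-V/def2-TZVP gives -37.6 kcal/mol.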